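In `C[Si:5](C)(C)[C:2](c1c(F)c(F)c(F)c(F)c1F)=[O:7]>>C[Si:5](C)(C)[O:7][C:2]c1c(F)c(F)c(F)c(F)c1F`, Si5-O7 forms and Si5-C2 breaks. The step drawn here, read from left to right, is a 1,2-shift of silicon from carbon to oxygen in an acylsilane.

The reactant is a neutral molecule built around the carbonyl carbon C2, which carries three substituents: the doubly bonded oxygen O7, the silicon atom Si5 and a pentafluorophenyl ring. Si5 bears three methyl groups in addition to C2, which gives it four carbon neighbours in the reactant. The ring has six carbon atoms; one of them is joined to C2, and each of the other five bears a fluorine atom. O7 is terminal in the reactant, bonded to C2 alone. C2 and O7, the two ends of the shift, are directly bonded to each other, and Si5 is bonded to only one of them as drawn. None of the reacting atoms C2, O7 and Si5 bears a hydrogen. The three methyl groups remain on Si5 throughout, and the ring remains on C2; none of these bonds changes in the step. C2-O7 drops to a single bond. The new Si5-O7 bond makes O7 a bridge between Si5 and C2 in the product. C2 now bears only two substituents, O7 and the ring, and carries no formal charge: the product is a siloxycarbene.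

Electronic energies in the gas phase, barriers from the reactant at its lowest located minimum; both levels on geometries from B3LYP-D3(BJ)/def2-SVP. -3.6 kcal/mol: by so much this step's barrier moves from B3LYP-D3(BJ)/def2-SVP, 36.4 kcal/mol, to B3LYP-D3(BJ)/def2-TZVP, 32.8 kcal/mol. Its class, 43 steps computed alike, has a median of -3.6 kcal/mol for that change, with eight of ten from -3.9 kcal/mol to -3.2 kcal/mol: this step lies inside that span. For a next step of this class computed alike: add the class's median to the barrier at B3LYP-D3(BJ)/def2-SVP and allow for 0.4 kcal/mol: in eight of ten or more of these steps the sum lay that near the barrier at B3LYP-D3(BJ)/def2-TZVP. For this step the sum is 32.8 kcal/mol and the barrier at B3LYP-D3(BJ)/def2-TZVP 32.8 kcal/mol: 0.0 kcal/mol apart, within the allowance; without the median added the miss is 3.6 kcal/mol; this step is itself among the 43 steps counted.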